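The sulfine `Clc1ccc(/[CH:8]=[S+:4]/[O-:1])cc1` carries a chlorophenyl group and a hydrogen on C8; C8 is joined to S4, and S4 bears O1. The alkyne `C[C:3]#[C:7]C(F)(F)F` has a methyl group on C3 and a trifluoromethyl group on C7. Written out, the step is `Clc1ccc(/[CH:8]=[S+:4]/[O-:1])cc1.C[C:3]#[C:7]C(F)(F)F>>C[C:3]1=[C:7](C(F)(F)F)[C@@H:8](c2ccc(Cl)cc2)[S:4][O:1]1`. As drawn, from left to right, this step is a 1,3-dipolar cycloaddition of a sulfine (a thiocarbonyl oxide) to an alkyne. C8-C7 and O1-C3 form in the same step, and the reacting atoms make up a ring of five atoms at the transition state. C8-S4 drops to a single bond. C7-C3 is drawn triple in the alkyne and double in the product.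

The forecaster reasoned that the trifluoromethyl group should pull electron density out of the alkyne and that the chlorophenyl group should stabilise the developing charge at C8. The forecaster argued that the stiffness of the alkyne and the bending of the sulfine should work against this help. The forecaster reasoned that two new sigma bonds should replace two pi bonds. It judged that the weak sulfur-oxygen single bond and the ring should take some of that gain back, and that the step should be clearly exothermic but not enormously so.

Energies are given in electronic energy at ωB97M-V/def2-TZVP//B3LYP-D3(BJ)/def2-SVP in the gas phase, unless something else is named, and a barrier is counted from the separated molecules. The calculation gives a 14.4 kcal/mol barrier in electronic energy above the separated molecules at ωB97M-V/def2-TZVP//B3LYP-D3(BJ)/def2-SVP in the gas phase. The blind forecast of 19.0 kcal/mol for the barrier in electronic energy above the separated molecules at ωB97M-V/def2-TZVP//B3LYP-D3(BJ)/def2-SVP in the gas phase came out 4.6 kcal/mol too high. Next comes a 15.4 kcal/mol barrier in electronic energy with zero-point energy above the separated molecules at ωB97M-V/def2-TZVP//B3LYP-D3(BJ)/def2-SVP in the gas phase. The thermal correction brings a 14.9 kcal/mol barrier in enthalpy above the separated molecules at ωB97M-V/def2-TZVP//B3LYP-D3(BJ)/def2-SVP in the gas phase.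

The free energy of activation is the difference in Gibbs free energy between the saddle point and the separated reactants in a chosen standard state. The harmonic treatment gives a 29.0 kcal/mol barrier in free energy (harmonic, 1 atm) above the separated molecules at ωB97M-V/def2-TZVP//B3LYP-D3(BJ)/def2-SVP in the gas phase. Treating the low modes after Grimme gives a 29.6 kcal/mol barrier in free energy (low modes after Grimme, 1 atm) above the separated molecules at ωB97M-V/def2-TZVP//B3LYP-D3(BJ)/def2-SVP in the gas phase. With the other standard state, the values are a 27.1 kcal/mol barrier in free energy (harmonic, 1 M) above the separated molecules at ωB97M-V/def2-TZVP//B3LYP-D3(BJ)/def2-SVP in the gas phase and a 27.7 kcal/mol barrier in free energy (low modes after Grimme, 1 M) above the separated molecules at ωB97M-V/def2-TZVP//B3LYP-D3(BJ)/def2-SVP in the gas phase.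

The choice of functional and basis set is the next question. The barrier in electronic energy above the separated molecules in the gas phase, always with the saddle point and the minima on both sides as optimised at B3LYP-D3(BJ)/def2-SVP, comes to 4.8 kcal/mol at B3LYP-D3(BJ)/def2-SVP, 13.5 kcal/mol at B3LYP-D3(BJ)/def2-TZVP, 11.8 kcal/mol at ωB97X-D/6-311+G(d,p), 9.3 kcal/mol at ωB97X-D/def2-SVP and 14.4 kcal/mol at ωB97M-V/def2-TZVP. Set against the geometry's own level, going from B3LYP-D3(BJ)/def2-SVP to B3LYP-D3(BJ)/def2-TZVP//B3LYP-D3(BJ)/def2-SVP, in electronic energy in the gas phase, raises the barrier, counted from the separated molecules, by 8.7 kcal/mol. In the same way, going from B3LYP-D3(BJ)/def2-SVP to ωB97X-D/def2-SVP//B3LYP-D3(BJ)/def2-SVP, in electronic energy in the gas phase, raises the barrier, counted from the separated molecules, by 4.5 kcal/mol. Likewise, going from B3LYP-D3(BJ)/def2-SVP to ωB97X-D/6-311+G(d,p)//B3LYP-D3(BJ)/def2-SVP, in electronic energy in the gas phase, raises the barrier, counted from the separated molecules, by 7.0 kcal/mol.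

The continuum models come last. Going from the gas phase to a conductor-like polarizable continuum model of toluene at B3LYP-D3(BJ)/def2-SVP, in electronic energy, raises the barrier, counted from the separated molecules, by 2.0 kcal/mol, and going from the gas phase to the SMD (solvation model based on density) continuum model of toluene at B3LYP-D3(BJ)/def2-SVP, in electronic energy, raises the barrier, counted from the separated molecules, by 2.3 kcal/mol. Going from the gas phase to a conductor-like polarizable continuum model of acetonitrile at B3LYP-D3(BJ)/def2-SVP, in electronic energy, raises the barrier, counted from the separated molecules, by 3.7 kcal/mol, and going from the gas phase to the SMD (solvation model based on density) continuum model of acetonitrile at B3LYP-D3(BJ)/def2-SVP, in electronic energy, raises the barrier, counted from the separated molecules, by 3.3 kcal/mol.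

The step leads on to the product. It shows a -51.1 kcal/mol reaction energy in electronic energy between the minima at the two ends of the path at ωB97M-V/def2-TZVP//B3LYP-D3(BJ)/def2-SVP in the gas phase. It also shows a -56.8 kcal/mol reaction energy in electronic energy between the minima at the two ends of the path at B3LYP-D3(BJ)/def2-SVP in the gas phase. The calculation adds a -57.7 kcal/mol reaction energy in electronic energy between the separate, relaxed molecules of the two sides at ωB97M-V/def2-TZVP//B3LYP-D3(BJ)/def2-SVP in the gas phase. The blind forecast of -30.0 kcal/mol for the reaction energy in electronic energy between the separate, relaxed molecules of the two sides at ωB97M-V/def2-TZVP//B3LYP-D3(BJ)/def2-SVP in the gas phase came out 27.7 kcal/mol too high.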